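Here is the structure you asked about: `c1(nn(CCCO)c2C(=O)NCC(=Nc21)c1cc[c:9]([O:7]C)[c:2](-[c:5]2[cH:4]ccc[c:10]2[F:8])[cH:3]1)C(C)(C)C`. Your question was how the two end rings swing past each other, and we can reach them by walking the drawing from the tert-butyl end. That group sits on a carbon of a pyrazole ring. One of the pyrazole nitrogens carries a propyl chain ending in a hydroxyl group. The pyrazole shares an edge with a lactam ring, and from that edge we follow the carbonyl, the amide nitrogen and a methylene group to an imine carbon. The imine carbon carries a benzene ring, and that ring is our road to the moving part. Stepping around it, we pass C3 and arrive at C2, which is bonded to C5 of a second benzene ring.

What happens here is a rotation about the bond linking two aromatic rings, by way of the flat form. Now look at the atoms flanking that bond. Around C2-C5, C9 bears a methoxy group, C3 bears a hydrogen, C10 bears a fluorine and C4 bears a hydrogen. The labels to track are O7 in the methoxy group, along with H4, H3 and F8.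

The drawing leaves several things open. Which flanking atoms meet when the rings pass? How near do they come? Does the bond C2-C5 stretch on the way? How tall is the barrier, and does one form end up lower?

OrbMol v2 (a neural network potential) provided geometries and energies. Take the shape first, point by point. At the start the twist of one ring against the other is about 55°, at the saddle point 0°, at the end about 55°. At the transition state C9 faces C4 and C3 faces C10, and the dihedral angle C9-C2-C5-C10 is 180° in the transition state. At the saddle point, where C9 meets C4, O7···H4 is down to 1.98 Å. At the saddle point, where C3 meets C10, H3···F8 is down to 1.93 Å. The angle C3-C2-C5 stays at 120° throughout. At the start C2-C5 is 1.49 Å, at the transition state 1.50 Å, at the end 1.49 Å.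

The potential approximates ωB97M-V with def2-TZVPD. With the shape in hand, we turn to the energies along the path. Energies are gas-phase electronic energy, measured from the starting form. Crossing the saddle point takes a 7.6 kcal/mol barrier. The path started from a single starting conformer. End minus start is 0.2 kcal/mol, too little to call one the lower. The passage with C9 facing C10 was not computed.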